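The reaction as drawn is `CC[C:4](=[O:8])/[C:3](Br)=[C:2](/C)[O:5][SiH:7](C)C>>CC/[C:4]([O:8][SiH:7](C)C)=[C:3](\Br)[C:2](C)=[O:5]`. The step drawn here, read from left to right, is a 1,5-shift of a silyl group between the two oxygens of a silyl enol ether of a 1,3-dicarbonyl compound. In the reactant, the silicon atom Si7 carries one hydrogen and two methyl groups and is bonded to O5. O5 sits on C2, which also bears a methyl group and is drawn with a double bond to C3. C3 carries a bromine atom and is bonded to C4, the carbonyl carbon of a ketone; C4 bears an ethyl group and is drawn with a double bond to O8. Si7 passes from O5 to O8: O5-Si7 breaks and O8-Si7 forms. In the chain that links the two oxygens, C2-O5 rises to a double bond, C3-C2 drops to a single bond, C4-C3 rises to a double bond and O8-C4 drops to a single bond. In the product, the enol ether oxygen O8 stands on the carbon with the ethyl group, and the ketone carbon C2 is the one with the methyl group. All barriers rest on electronic energies from B3LYP-D3(BJ)/def2-SVP; a barrier is counted from the reactant at its lowest located minimum; the geometries are those optimised in the gas phase, and a solvent model enters by single-point energies on them. The barrier of this step is 5.8 kcal/mol in a conductor-like polarizable continuum model of acetonitrile, 5.5 kcal/mol in the SMD (solvation model based on density) continuum model of acetonitrile, and the shift is -0.3 kcal/mol. Taking the 171 counted steps of the class together, the barrier shifts by a median of -0.2 kcal/mol, in eight of ten steps by -0.3 kcal/mol to -0.2 kcal/mol; this step belongs to those counted and lies at the lower edge of that span. When a further step of the class is taken up, the barrier in the SMD model of acetonitrile is estimated as the one in the conductor-like model of acetonitrile less 0.2 kcal/mol, the margin being 0.1 kcal/mol, the farthest that the span runs from its median; that margin is on the change of model alone. With this step's own numbers the rule reads 5.8 kcal/mol less 0.2 kcal/mol, or 5.6 kcal/mol, beside 5.5 kcal/mol computed in the SMD model of acetonitrile, a distance of 0.1 kcal/mol, inside the margin; the barrier in the conductor-like model of acetonitrile, left as it is, lies 0.3 kcal/mol from the value computed in the SMD model of acetonitrile.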